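The ring of atoms in which the bonds change is the thing to pin down at the start. The drawing supplies its members: `Fc1ccc(C[N+:7]([B-:2](F)(F)[CH2:5][CH:1]=[CH2:3])=[CH2:4])cc1>>Fc1ccc(C[N:7]([B:2](F)F)[CH2:4][CH2:3][CH:1]=[CH2:5])cc1`. At the saddle point the reacting atoms C3, C1, C5, B2, N7 and C4 form a ring of six, and its shape is a boat.

What exactly changes between the two ends? On the left, B2 bears two fluorines, a formal negative charge and the allyl chain, attached through C5, and it is bonded to N7. N7 bears a formal positive charge and a fluorinated benzyl group, and it is doubly bonded to the methylene end C4. On the right, C3-C4 is a new bond and C5-B2 is lost. C3-C1 drops to a single bond, C1-C5 rises to a double bond, and N7-C4 drops to a single bond. Both formal charges are gone. The step drawn here, read from left to right, is a transfer of the allyl group from boron to the imine carbon within the adduct of an allylborane with an imine, over a ring of six, giving an aminoborane.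

The drawing names the bonds and leaves the energies open. How high is the saddle point? What energy separates the two ends of the path? And how much of each number depends on the level chosen?

The saddle point and the minima on both sides were optimised at B3LYP-D3(BJ)/def2-SVP, and every other level here is a single point on those geometries. Unless something else is named, barriers are counted from the reactant at its lowest located minimum and given in electronic energy, in the gas phase, at B3LYP-D3(BJ)/def2-SVP. For the climb to the saddle point, the calculation gives a barrier of 10.2 kcal/mol above the reactant at its lowest located minimum, in electronic energy at B3LYP-D3(BJ)/def2-SVP in the gas phase. Between the two ends of the path stands a reaction energy of -25.7 kcal/mol between the reactant and the product, each at its lowest located minimum, in electronic energy at B3LYP-D3(BJ)/def2-SVP in the gas phase.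

Can a reader take that figure as the barrier of the step, with the level left unnamed?

A first set of single points on the same geometries gives a barrier of 11.8 kcal/mol above the reactant at its lowest located minimum, in electronic energy at M06-2X/6-31G(d)//B3LYP-D3(BJ)/def2-SVP in the gas phase. For the two ends of the path they give a reaction energy of -27.3 kcal/mol between the reactant and the product, each at its lowest located minimum, in electronic energy at M06-2X/6-31G(d)//B3LYP-D3(BJ)/def2-SVP in the gas phase. What shift does that barrier make against the reference? With B3LYP-D3(BJ)/def2-SVP as the reference, M06-2X/6-31G(d)//B3LYP-D3(BJ)/def2-SVP gives a barrier, counted from the reactant at its lowest located minimum, that is 1.6 kcal/mol higher, in electronic energy in the gas phase.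

A second set of single points brings a barrier of 9.4 kcal/mol above the reactant at its lowest located minimum, in electronic energy at PBE0-D3(BJ)/def2-TZVP//B3LYP-D3(BJ)/def2-SVP in the gas phase. The two ends of the path stand at a reaction energy of -27.1 kcal/mol between the reactant and the product, each at its lowest located minimum, in electronic energy at PBE0-D3(BJ)/def2-TZVP//B3LYP-D3(BJ)/def2-SVP in the gas phase. And what is the shift this time? With B3LYP-D3(BJ)/def2-SVP as the reference, PBE0-D3(BJ)/def2-TZVP//B3LYP-D3(BJ)/def2-SVP moves the barrier, counted from the reactant at its lowest located minimum, by no more than 0.8 kcal/mol, in electronic energy in the gas phase: the two values count as about the same.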